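A: Here is the structure: `O=C(NC1CCCCCC1)c1c[cH:2][c:9](-[c:7]2ccc(Cl)c[cH:1]2)[c:6](-[c:11]2[c:3]([Cl:5])cc(Cl)c[cH:4]2)[n:10]1`. Let us start at the far end, at the saturated carbon ring.

B: That ring holds an amide nitrogen, and the amide carbonyl carbon sits on a pyridine ring, on the carbon bonded to N10.

A: Go on from N10 to C6. C6 carries a chlorinated phenyl ring through C6-C11, and a further chlorine sits opposite C11 on that ring. C9, bonded to C6, carries a phenyl ring through C9-C7, with its chlorine opposite C7.

B: Our moving part is C6-C11. No bond forms or breaks: this is a biaryl-type turn through the plane.

A: Then look at the four atoms that flank it. Around C6-C11, C9 bears an aryl ring, N10 is bare, C3 bears a chlorine and C4 bears a hydrogen.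

B: The drawing leaves several things open. Which atoms meet as the ring goes through? How far does the twist run? Which contacts get tight? Does the neighbouring ring stay still? What does the passage cost?

A: We have a calculation for these. Both geometries and energies are those of a neural network potential, OrbMol v2.

B: Start with the pairing. At the transition state C9 faces C4 and N10 faces C3.

A: The twist about C6-C11 is about 65° at the start, 1° at the saddle point and about 65° at the end. At the transition state the torsion C9-C6-C11-C3 comes to 179°.

B: And the contacts?

A: On the edge where C9 faces C4, the closest contact at the saddle point is C7···H4 at 2.13 Å. Where N10 passes C3, the nearest approach is N10···Cl5 at 2.86 Å.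

B: What about the atoms of the moving part itself? Do the bond and the angle at C11 give way?

A: The angle C6-C11-C4 keeps the value 120° from start to end. C6-C11 measures 1.51 Å in the transition state, against 1.49 Å at the start and 1.49 Å at the end.

B: And the neighbour on C9?

A: The group joined through C9-C7 turns as well.

B: What stands behind the energies?

A: The potential imitates ωB97M-V in def2-TZVPD.

B: Give me the numbers, then.

A: Counting starts at the starting form, with gas-phase electronic energy. The path runs over a saddle point 12.2 kcal/mol above the start. The path began from a single starting conformer.

B: How do the two ends compare?

A: The end lies at 0.1 kcal/mol against the start, which counts as level.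

B: Does this cover both ways through the plane?

A: Only this passage was computed, not the one that brings C9 past C3.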